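Which bonds have to be made, and which are broken? Read them off the reaction as drawn, `C=C/[CH:9]=[N+:7](/C)[O-:2].C/[CH:1]=[CH:4]/C=O>>C=C[C@H:9]1[N:7](C)[O:2][C@H:1](C)[C@H:4]1C=O`: C9-C4 forms and O2-C1 forms. No bond is drawn as broken outright. C9-N7 drops to a single bond, and C4-C1 drops to a single bond. C9 carries the vinyl group, N7 the methyl group, C1 a methyl group and C4 the formyl group, and C9, N7, O2, C1 and C4 close a ring of five atoms in the product.

The step drawn here, read from left to right, is a 1,3-dipolar cycloaddition of a nitrone to an alkene.

A sceptic asks where any barrier for this step comes from. The saddle point, which is exo with a ring of five reacting atoms and has the formyl group s-trans to the reacting C4-C1 double bond, and the minima on both sides were optimised at B3LYP-D3(BJ)/def2-SVP. Every other level here is a single point on those structures. So what has to be known is this: how high is the barrier at the level of the geometry, what do the other levels give, and how far does each one stand from it?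

The setting, unless another is named: electronic energy, B3LYP-D3(BJ)/def2-SVP, the gas phase, with a barrier measured from the separated molecules.

For the level of the geometry, the calculation gives a 9.0 kcal/mol barrier above the separated molecules, in electronic energy at B3LYP-D3(BJ)/def2-SVP in the gas phase. Another basis set brings an 8.7 kcal/mol barrier above the separated molecules, in electronic energy at B3LYP-D3(BJ)/6-31G(d)//B3LYP-D3(BJ)/def2-SVP in the gas phase. A different method and basis set yield a 10.8 kcal/mol barrier above the separated molecules, in electronic energy at M06-2X/6-311+G(d,p)//B3LYP-D3(BJ)/def2-SVP in the gas phase. One further pairing of method and basis set comes to a 15.4 kcal/mol barrier above the separated molecules, in electronic energy at ωB97X-D/def2-TZVP//B3LYP-D3(BJ)/def2-SVP in the gas phase.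

What about the two ends of the step? The level of the geometry has a reaction energy that comes to -17.0 kcal/mol between the separate, relaxed molecules of the two sides, in electronic energy at B3LYP-D3(BJ)/def2-SVP in the gas phase. The first single point carries a reaction energy that comes to -18.2 kcal/mol between the separate, relaxed molecules of the two sides, in electronic energy at B3LYP-D3(BJ)/6-31G(d)//B3LYP-D3(BJ)/def2-SVP in the gas phase. The second carries a reaction energy that comes to -23.6 kcal/mol between the separate, relaxed molecules of the two sides, in electronic energy at M06-2X/6-311+G(d,p)//B3LYP-D3(BJ)/def2-SVP in the gas phase. The third carries a reaction energy that comes to -19.0 kcal/mol between the separate, relaxed molecules of the two sides, in electronic energy at ωB97X-D/def2-TZVP//B3LYP-D3(BJ)/def2-SVP in the gas phase.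

How large is each gap, then, taken in the same order? Set against B3LYP-D3(BJ)/def2-SVP, B3LYP-D3(BJ)/6-31G(d)//B3LYP-D3(BJ)/def2-SVP moves the barrier, counted from the separated molecules, by 0.3 kcal/mol: the two values count as about the same; both barriers are in electronic energy in the gas phase. The next single point needs the same check: set against B3LYP-D3(BJ)/def2-SVP, M06-2X/6-311+G(d,p)//B3LYP-D3(BJ)/def2-SVP raises the barrier, counted from the separated molecules, by 1.8 kcal/mol; both barriers are in electronic energy in the gas phase. That leaves the third, and here set against B3LYP-D3(BJ)/def2-SVP, ωB97X-D/def2-TZVP//B3LYP-D3(BJ)/def2-SVP raises the barrier, counted from the separated molecules, by 6.4 kcal/mol; both barriers are in electronic energy in the gas phase.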